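In `[CH2-:4]/[N+:7](C)=[CH:2]/C(C)=O` an acetyl group sits on C2 and a methyl group on N7, and in `C[C:6]#[C:9]C=O` a methyl group sits on C6 and an aldehyde group on C9; the product drawn is `CC(=O)[C@@H:2]1[C:9](C=O)=[C:6](C)[CH2:4][N:7]1C`. The step drawn here, read from left to right, is a 1,3-dipolar cycloaddition of an azomethine ylide to an alkyne. The ylide carries a formal plus charge on N7 and a formal minus charge on C4, its bare methylene end, and C2 holds one hydrogen beside the acetyl group. The alkyne is a short chain in which neither carbon of the triple bond has a hydrogen. On the product side stands one neutral molecule, built on a five-membered ring of C2, C9, C6, C4 and N7. Two bonds form: C2-C9 joins the carbon with the acetyl group to the carbon with the aldehyde group, and C4-C6 joins the methylene end to the carbon with the methyl group. No atom leaves either partner. What is gone is one bond from each multiple bond: C9-C6 is triple on the left and double in the ring, and the carbon-nitrogen double bond of the ylide is single in the ring. The formal charges on N7 and C4 are gone as well, and C2 is now a stereocentre. Only the level of the energy changes: the geometries are those of B3LYP-D3(BJ)/def2-SVP; a reaction energy is the difference between the separate, relaxed molecules of the two sides; the comparison is of electronic energies in the gas phase. For this step the calculation gives a reaction energy of -74.5 kcal/mol at B3LYP-D3(BJ)/def2-SVP and of -66.9 kcal/mol at B3LYP-D3(BJ)/def2-TZVP, a shift of +7.6 kcal/mol. Within the class, over 482 counted steps, the same change of level shifts the reaction energy by +7.2 kcal/mol in the median, by +5.8 kcal/mol to +8.2 kcal/mol in eight of ten; among those counted, this step lies inside that span. As to a further step of the class, the class's rule gives its reaction energy at B3LYP-D3(BJ)/def2-TZVP as the one at B3LYP-D3(BJ)/def2-SVP plus 7.2 kcal/mol, usually to within 1.4 kcal/mol, that span's farthest reach from its median; what the margin covers is the shift's spread among the counted steps, not the error of either level. For this step the rule yields -74.5 kcal/mol plus 7.2 kcal/mol, that is -67.3 kcal/mol, where B3LYP-D3(BJ)/def2-TZVP gives -66.9 kcal/mol, a gap of 0.4 kcal/mol, inside the margin.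

How often such an estimate holds was counted on some computed cases of the class; for further cases it may hold less often.

For steps of this kind the more reliable ωB97M-V/def2-TZVP puts the reaction energy about 11 kcal/mol lower than B3LYP-D3(BJ)/def2-TZVP does, which would make it about -78 kcal/mol for this step.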